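In `C=CC(=O)[CH2:7][NH2:6]` the carbon C7 is a methylene carbon that carries the two hydrogens H7a and H7b. It has two neighbours. On one side stands the amino nitrogen N6, which bears two hydrogens of its own. On the other side stands the carbonyl carbon of a ketone, and that carbonyl carbon is bonded in turn to a vinyl group. The products are `C=CC(=O)[C-:7]=[NH2+:6]` and `[H][H]`. Both hydrogens that leave come from the same carbon, and they leave as one molecule of dihydrogen. Reading the two sides of the equation against each other gives the list of changes: C7-H7a breaks, C7-H7b breaks, and H7a-H7b forms. The fragment that remains is drawn with a negative formal charge on C7 and a positive formal charge on N6, and C7-N6 rises to a double bond. The vinyl group, the carbonyl group and the two hydrogens on N6 are drawn the same on both sides. At the saddle point the reacting atoms C7, H7a and H7b form a ring of three atoms. The saddle point and the minima on both sides of it were optimised at B3LYP-D3(BJ)/def2-SVP in the gas phase, and every other level enters as a single point on those structures. Two questions are open. How high is the climb to a saddle point at which one carbon gives up two hydrogens in the same step? And by how much does the answer move when the level is changed? An energy needs a convention: barriers are counted from the minimum at the reactant end of the path; unless something else is named they are given in electronic energy, in the gas phase, at B3LYP-D3(BJ)/def2-SVP. At the level of the geometry itself the calculation finds a barrier in electronic energy above the minimum at the reactant end of the path at B3LYP-D3(BJ)/def2-SVP in the gas phase that comes to 73.1 kcal/mol. The product side of the path is described by a reaction energy in electronic energy between the minima at the two ends of the path at B3LYP-D3(BJ)/def2-SVP in the gas phase that comes to 58.2 kcal/mol. The next level in line shares the name and the basis set of the geometry's own level and omits the dispersion term, and the result is a barrier in electronic energy above the minimum at the reactant end of the path at B3LYP/def2-SVP//B3LYP-D3(BJ)/def2-SVP in the gas phase that comes to 73.5 kcal/mol. Set against the starting value, in electronic energy in the gas phase, the change from B3LYP-D3(BJ)/def2-SVP to B3LYP/def2-SVP//B3LYP-D3(BJ)/def2-SVP moves the barrier, counted from the minimum at the reactant end of the path, by 0.4 kcal/mol, which counts as about the same. The reaction energy there is a reaction energy in electronic energy between the minima at the two ends of the path at B3LYP/def2-SVP//B3LYP-D3(BJ)/def2-SVP in the gas phase that comes to 57.5 kcal/mol. The two remaining levels both use the triple-zeta basis set. One of them yields a barrier in electronic energy above the minimum at the reactant end of the path at M06-2X/def2-TZVP//B3LYP-D3(BJ)/def2-SVP in the gas phase that comes to 78.8 kcal/mol, and in electronic energy in the gas phase, the change from B3LYP-D3(BJ)/def2-SVP to M06-2X/def2-TZVP//B3LYP-D3(BJ)/def2-SVP raises the barrier, counted from the minimum at the reactant end of the path, by 5.7 kcal/mol. For the products the same single points give a reaction energy in electronic energy between the minima at the two ends of the path at M06-2X/def2-TZVP//B3LYP-D3(BJ)/def2-SVP in the gas phase that comes to 61.1 kcal/mol. The other of the two levels leads to a barrier in electronic energy above the minimum at the reactant end of the path at ωB97M-V/def2-TZVP//B3LYP-D3(BJ)/def2-SVP in the gas phase that comes to 77.9 kcal/mol. Its companion for the two ends of the path is a reaction energy in electronic energy between the minima at the two ends of the path at ωB97M-V/def2-TZVP//B3LYP-D3(BJ)/def2-SVP in the gas phase that comes to 60.0 kcal/mol. As for the distance from the geometry's own value, in electronic energy in the gas phase, the change from B3LYP-D3(BJ)/def2-SVP to ωB97M-V/def2-TZVP//B3LYP-D3(BJ)/def2-SVP raises the barrier, counted from the minimum at the reactant end of the path, by 4.8 kcal/mol.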